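Let us open with the frontier orbitals, and for those you need the two molecules: partner A is `CC(C)/[CH:3]=[S+:6]/[O-:7]`, which bears C3, S6 and O7, and partner B is `[CH2:1]=[C:8](C)COC`, which bears C1 and C8. Look at the HOMO of partner A at -6.6 eV at B3LYP-D3(BJ)/def2-SVP and the LUMO of partner A at -1.9 eV at B3LYP-D3(BJ)/def2-SVP. Beside them put the HOMO of partner B at -6.8 eV at B3LYP-D3(BJ)/def2-SVP and the LUMO of partner B at 0.3 eV at B3LYP-D3(BJ)/def2-SVP. Which pairing of filled and empty orbital has the narrower gap? Set the two against each other, and the gap from the HOMO of partner B to the LUMO of partner A at B3LYP-D3(BJ)/def2-SVP, 4.9 eV, is smaller than the gap from the HOMO of partner A to the LUMO of partner B at B3LYP-D3(BJ)/def2-SVP, 6.9 eV.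

Now the step itself, with every reacting atom labelled: `CC(C)/[CH:3]=[S+:6]/[O-:7].COC[C:8](C)=[CH2:1]>>COC[C@:8]1(C)[C@H:3](C(C)C)[S:6][O:7][CH2:1]1`. As drawn, from left to right, this step is a 1,3-dipolar cycloaddition of a sulfine (a thiocarbonyl oxide) to an alkene. What do you read off the drawing? Two bonds form, C3-C8 and O7-C1, and C3-S6 and C8-C1 each drop to a single bond. C3 carries an isopropyl group and one hydrogen. S6 carries a formal positive charge and O7 a negative one. C8 bears a methyl group and a methoxymethyl group, while C1 is a bare methylene end. The product is a ring of five atoms: C3, S6, O7, C1 and C8.

So what is open? Do the two new bonds grow evenly? Where between the two ends of the path does the saddle point lie? And how high is it?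

Start with its geometry. The optimised structure has a single imaginary frequency of 450i cm-1 and lengths of 2.27 Å for C3-C8 and 2.07 Å for O7-C1 at the transition state. In the finished ring you find a C3-C8 distance of 1.56 Å at the product end of the path and an O7-C1 distance of 1.42 Å.

How far has each new bond come? By bond order is meant the Wiberg bond order in the IAO basis, by charge the IAO charge, at B3LYP-D3(BJ)/def2-SVP. The saddle point has C3-C8 with a bond order of 0.36 at the transition state and O7-C1 with a bond order of 0.38. In terms of progress, C3-C8 has made 37% of its change in bond order, and O7-C1 has made 38% of its change in bond order. At the transition state, O7-C1 and C3-C8 are about equally far along, with a synchronicity of 0.99 at the transition state. What of the bonds already present? They stand at C3-S6 with a bond order of 1.30 at the transition state, C8-C1 with a bond order of 1.47 and S6-O7 with a bond order of 1.12. And the position on the path? The saddle point is early, and along the path the bonds change in one stage.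

Which partner gives electrons? In the calculation, partner B has given up 0.09 e of charge at the transition state, and partner A has taken up 0.09 e of charge at the transition state.

Now the height. What follows is free energy (harmonic, 1 M) at M06-2X/def2-TZVP on geometries from B3LYP-D3(BJ)/def2-SVP in the gas phase wherever nothing else is named, with each barrier counted from the separated molecules. For this saddle point you get a 35.6 kcal/mol barrier in free energy (harmonic, 1 M) above the separated molecules at M06-2X/def2-TZVP//B3LYP-D3(BJ)/def2-SVP in the gas phase. And where does the step end? It ends with a reaction energy of -15.2 kcal/mol in free energy (harmonic, 1 M) between the separate, relaxed molecules of the two sides at M06-2X/def2-TZVP//B3LYP-D3(BJ)/def2-SVP in the gas phase.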